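`C/[N+:2]([O-:4])=[CH:5]/C#N.FC(F)(F)[C:3]#[CH:7]`

Notes on this one, groups before anything else. C5 carries a cyano group and one hydrogen and is double-bonded to N2. N2 carries a methyl group and O4, with a formal plus on N2 and a formal minus on O4, which makes this partner a nitrone. On the other partner, an alkyne, C3 carries the trifluoromethyl group and C7 is the terminal carbon with its one hydrogen, and the two are joined by a triple bond. The whole reaction as drawn: `C/[N+:2]([O-:4])=[CH:5]/C#N.FC(F)(F)[C:3]#[CH:7]>>C[N:2]1[O:4][C:3](C(F)(F)F)=[CH:7][C@@H:5]1C#N`.

Now read across the arrow. C5-C7 forms, so the carbon with the cyano group ends up attached to the terminal carbon of the alkyne. O4-C3 forms, so the oxygen ends up on the carbon with the trifluoromethyl group. That makes two new bonds, one at each end of the three-atom unit O4, N2, C5. C5-N2 drops to a single bond, and C7-C3 drops to a double bond. The N2-O4 link is drawn single on both sides of the arrow.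

In the product, N2, O4, C3, C7 and C5 make up a five-membered ring with no formal charges left. The oxygen of that ring is bonded to C3 and its nitrogen to C5, and C7, with its hydrogen, lies between the two substituted carbons. The methyl, cyano and trifluoromethyl groups all come through intact as drawn. C5 now has four different neighbours and is a stereocentre, drawn as one configuration.

There is one saddle point for this step, and at it the reacting atoms form a ring of five atoms. How high is it?

Each number in a solvent rests on single points at the gas-phase geometries, in electronic energy at B3LYP-D3(BJ)/def2-SVP, and is set against the gas phase; the barrier is counted from the complex of the two partners; up to 0.5 kcal/mol counts as about the same. For this saddle point the calculation finds a barrier of 15.7 kcal/mol in the gas phase. Acetonitrile lowers the barrier by 0.8 kcal/mol in the conductor-like model and lowers it by 1.0 kcal/mol in SMD. Toluene lowers the barrier by 0.3 kcal/mol in the conductor-like model and leaves it unchanged to the tenth of a kcal/mol in SMD: both count as about the same as in the gas phase. Acetonitrile and toluene leave the barrier about where the other does, 0.5 kcal/mol apart, both in the conductor-like model. The charges are IAO charges. The labelled atoms are N2, O4 and C5 of the nitrone and C3 and C7 of the alkyne: at them C5-C7 and O4-C3 form, C5-N2 drops to a single bond, C7-C3 drops to a double bond, and N2-O4 is the link drawn single on both sides. At the transition state the labelled atoms bear 0.21 e less charge, signs aside, than at the reactant end of the path. In every 100 steps computed alike whose labelled atoms bear over 0.10 e less charge, signs aside, at the transition state, acetonitrile in the conductor-like model lowers the barrier in 31, raises it in 33 and leaves it about the same in 36: this step belongs to the 31 with the lower barrier; in SMD acetonitrile lowers this step's barrier.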